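Bonds to make and break in `CCC(=O)[C@@H](C)[c:5]1[n:9][s:1][c:6](=O)[o:3]1>>CCC(=O)[C@@H](C)[C:5]#[N+:9][S-:1].O=[C:6]=[O:3]`: C5-O3 and S1-C6 break, while C5-N9 and C6-O3 gain bond order. The step drawn here, read from left to right, is a loss of carbon dioxide from a 1,3,4-oxathiazol-2-one to a nitrile sulfide.

Note to self, start with the atoms. The reactant is `CCC(=O)[C@@H](C)c1nsc(=O)o1`, or with labels `CCC(=O)[C@@H](C)[c:5]1[n:9][s:1][c:6](=O)[o:3]1`. It holds a five-membered ring; going around it, I read C5, N9, S1, C6, O3 and then back to C5. C5 is the ring carbon between O3 and N9. It carries the one substituent on the ring, a side chain attached through a stereocentre. That stereocentre bears a hydrogen, a methyl group and a propanoyl group, with the ketone carbon joined directly to it. None of the side-chain atoms has a label, and the chain is written the same way on both sides of the arrow, stereocentre included. C6 is the ring carbonyl carbon, lying between S1 and O3. Its exocyclic oxygen has no label either, and it stays doubly bonded to C6 on both sides.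

One molecule stands on the left and two on the right. Cutting C5-O3 and S1-C6 divides the ring atoms into two sets: C5, N9 and S1 in one, C6 and O3 in the other. The nitrogen-sulfur bond stays in place. In the Kekulé drawing of the ring, C5-N9 is a double bond.

The products are `CCC(=O)[C@@H](C)[C:5]#[N+:9][S-:1]` and `O=[C:6]=[O:3]`. The ring is gone. C5-N9 rises to a triple bond, N9 now bears a formal positive charge, and S1 is a terminal atom with a formal negative charge. C6-O3 rises to a double bond, which leaves C6 doubly bonded to two oxygens.

Both barriers count from the reactant at its lowest located minimum, at B3LYP-D3(BJ)/def2-SVP, with geometries and harmonic frequencies of that level, as an ideal gas at 298.15 K and 1 atm; in this class one molecule passes through the saddle point. The Gibbs free energy of activation is the electronic barrier plus the changes in zero-point energy and thermal enthalpy, plus the entropy term, which is minus the temperature times the change in entropy. A correction of -3.0 kcal/mol leads from 33.4 kcal/mol in electronic energy to 30.4 kcal/mol in free energy. By itself the entropy term is -1.6 kcal/mol: on one molecule's way to the saddle point, translation and nearly all rotation stay as they were. 197 reactions of the class are counted: their median correction is -3.4 kcal/mol, and four of five run from -4.0 kcal/mol to -2.9 kcal/mol; here it lies inside that range. A margin of 0.6 kcal/mol around the electronic barrier less 3.4 kcal/mol took in at least four in five of these reactions: keep it for a further reaction. What the median correction gives here, 30.0 kcal/mol, misses the computed 30.4 kcal/mol by 0.4 kcal/mol: inside the margin. With the geometries unchanged, a better level, ωB97M-V/def2-TZVP, gives this step an electronic barrier of 40.5 kcal/mol.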